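The bonds to be made and broken can be read from the labels of `C1CO[B:4]([CH2:3][CH:5]=[CH2:7])O1.C1CC1[CH:1]=[O:8]>>C1CO[B:4]([O:8][C@@H:1](C2CC2)[CH2:7][CH:5]=[CH2:3])O1`: C7-C1 and B4-O8 form, and C3-B4 breaks. As drawn, from left to right, this step is an allylboration of an aldehyde. The boron reagent `[CH2:7]=[CH:5][CH2:3][B:4]1OCCO1` holds B4 in a five-membered ring closed by two oxygen atoms and two methylene carbons. Outside that ring, B4 carries a chain of three carbons through C3, a methylene carbon. C3 is joined by a single bond to C5, which bears one hydrogen, and C5 is joined by a double bond to C7, the terminal methylene carbon. The aldehyde `[O:8]=[CH:1]C1CC1` has C1 bonded to one hydrogen and to a three-membered cyclopropyl ring, and doubly bonded to O8. The cyclopropyl ring stands on C1 and the five-membered ring on B4; no bond of either ring is among those that change. The carbon that bonds to the aldehyde is C7, the end of the chain remote from B4, while C3, the carbon that held boron, lets it go. Along the chain, C7-C5 drops to a single bond and C5-C3 rises to a double bond, and in the aldehyde O8-C1 drops to a single bond. In the calculation, C1, C7, C5, C3, B4 and O8 form a ring of six atoms at the transition state, with the shape of a chair. In the product `[CH2:3]=[CH:5][CH2:7][C@@H:1]([O:8][B:4]1OCCO1)C1CC1`, C1 is a stereocentre bearing hydrogen, the cyclopropyl ring, O8 and C7; C3 is the terminal methylene carbon of a vinyl end, and B4 bears three oxygen atoms. Gas phase, electronic energies, barriers from the complex of the two partners; the geometries come from B3LYP-D3(BJ)/def2-SVP. From the separated molecules this step's barrier at B3LYP-D3(BJ)/def2-SVP reads 0.8 kcal/mol; they first bind to a complex 9.4 kcal/mol below them, and from that complex the barriers here are counted. One caution: in a basis of this size each partner borrows the other's basis functions once the two are close, which lowers the complex and the transition state by a few kcal/mol against the separated molecules (basis-set superposition). At B3LYP-D3(BJ)/def2-SVP this step's barrier is 10.2 kcal/mol, at ωB97M-V/def2-TZVP 12.9 kcal/mol: a move by +2.7 kcal/mol. Eight of ten of the 112 steps of its class computed alike show a move between +2.6 kcal/mol and +4.8 kcal/mol, with a median of +3.5 kcal/mol: this step lies inside that span. Add the class's median to a barrier at B3LYP-D3(BJ)/def2-SVP: in eight of ten or more of these steps the sum lay within 1.3 kcal/mol of the barrier at ωB97M-V/def2-TZVP; on a next step of the class allow for as much. For this step too the sum came within the allowance: 13.7 kcal/mol, 0.8 kcal/mol from its barrier at ωB97M-V/def2-TZVP; taken as it is, the barrier at B3LYP-D3(BJ)/def2-SVP misses that at ωB97M-V/def2-TZVP by 2.7 kcal/mol; this step is one of the 112 steps counted.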